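`C[SiH2:1][CH2:4]/[CH:7]=[CH:2]/c1ccc(C(F)(F)F)cc1`

A: Si1-C2 has to be made and Si1-C4 has to be broken, and the whole change is drawn as `C[SiH2:1][CH2:4]/[CH:7]=[CH:2]/c1ccc(C(F)(F)F)cc1>>C[SiH2:1][C@@H:2](c1ccc(C(F)(F)F)cc1)[CH:7]=[CH2:4]`.

B: Walk me through the left side of that drawing.

A: Si1 carries a methyl group and two hydrogens, and it is bonded to the methylene carbon C4. C4 is joined to C7, C7 is double-bonded to C2, and C2 bears the benzene ring with the trifluoromethyl group at the para position.

B: And the right side?

A: Si1 sits on C2, which holds the same ring, one hydrogen and C7. The methyl group and the two hydrogens stay on Si1. C4 is now a terminal methylene carbon. C4-C7 rises to a double bond, and C7-C2 drops to a single bond.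

B: Give the step its name.

A: The step drawn here, read from left to right, is a 1,3-silyl shift of an allylsilane.

B: Then Si1 leaves one end of the chain C4, C7, C2 and arrives at the other end.

A: Let us follow Si1 along the path. For the numbers, energies are given in electronic energy at B3LYP-D3(BJ)/def2-SVP in the gas phase, unless something else is named, and a barrier is counted from the minimum at the reactant end of the path. By bond order is meant the Wiberg bond order in the IAO basis, by charge the IAO charge.

B: Start on the climb. Where do Si1, C2 and C4 stand there?

A: In the calculation, at 24% of the stretch of the path in which the bonds change the electronic energy at B3LYP-D3(BJ)/def2-SVP in the gas phase is 34.9 kcal/mol above the minimum at the reactant end of the path, with Si1-C2 at 2.63 Å (bond order 0.06), Si1-C4 at 2.07 Å (0.61).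

B: How high is the barrier of the whole step?

A: The step carries a barrier of 46.1 kcal/mol in electronic energy above the minimum at the reactant end of the path at B3LYP-D3(BJ)/def2-SVP in the gas phase. Next to it stands a barrier of 45.7 kcal/mol in electronic energy above the minimum at the reactant end of the path at ωB97M-V/def2-TZVP//B3LYP-D3(BJ)/def2-SVP in the gas phase.

B: Where does the transition state lie?

A: The transition state lies at 55% of the stretch of the path in which the bonds change.

B: And by bond order, how far have Si1-C2 and Si1-C4 got there?

A: The two forming and breaking bonds have made 53% of their change in bond order at the transition state, on average: by that measure (under 40% early, over 60% late) it is central; where it lies on the way, in per cent of the stretch, is another measure.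

B: Do Si1-C2 and Si1-C4 change together or one after the other?

A: Along the path Si1-C2 lags behind Si1-C4.

B: At which marks does each bond reach the midpoint of its change?

A: Si1-C4 reaches half of its change at 35% of the stretch of the path in which the bonds change, and Si1-C2 reaches half of its change at 69% of that stretch.

B: Stay on Si1-C2 and Si1-C4, and go to the far side of the saddle point. Where do they stand there?

A: At 97% of the stretch of the path in which the bonds change the electronic energy at B3LYP-D3(BJ)/def2-SVP in the gas phase is 26.3 kcal/mol above the minimum at the reactant end of the path, with Si1-C2 at 2.00 Å (bond order 0.74), Si1-C4 at 2.88 Å (0.04). At 97% of that stretch the path is not yet at its end: the energy there lies 20.6 kcal/mol above the minimum at the product end of the path. The calculation adds a 5.7 kcal/mol reaction energy in electronic energy between the minima at the two ends of the path at B3LYP-D3(BJ)/def2-SVP in the gas phase.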